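The two partners can be read as drawn. In `CC(=O)/[CH:9]=[N+:2](/C)[O-:8]` the carbon C9 carries an acetyl group and one hydrogen, and it is double-bonded to N2, which bears a methyl group, a formal positive charge and O8 with its formal negative charge. In `N#CC[C:1]#[CH:5]` the triple bond joins C5, which carries a hydrogen, to C1, whose substituent is a cyanomethyl group. The reacting ends of the first partner are C9 and O8, and those of the second are C1 and C5. Two pairings are possible, and each closes a ring of five atoms.

In `CC(=O)/[CH:9]=[N+:2](/C)[O-:8].N#CC[C:1]#[CH:5]>>CC(=O)[C@@H:9]1[N:2](C)[O:8][C:1](CC#N)=[CH:5]1` the bonds C9-C5 and O8-C1 form. In `CC(=O)/[CH:9]=[N+:2](/C)[O-:8].N#CC[C:1]#[CH:5]>>CC(=O)[C@@H:9]1[N:2](C)[O:8][CH:5]=[C:1]1CC#N` the bonds C9-C1 and O8-C5 form. On either path C9-N2 drops to a single bond, and C1 and C5 are joined by a double bond in the ring. The same atoms make up both rings. The difference lies in the place of the cyanomethyl group: on the ring carbon bonded to O8 in `CC(=O)[C@H:9]1[CH:5]=[C:1](CC#N)[O:8][N:2]1C`, and on the ring carbon bonded to C9 in `CC(=O)[C@H]1C(CC#N)=CON1C`.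

What the calculation offers on this fork is two saddle points, two products and the energies that connect them. What do the saddle points look like? How high is each barrier? Does either path stand apart from the other?

For the pairing of C9 with C5, the optimised structure has lengths of 2.18 Å for C9-C5 and 2.06 Å for O8-C1 at the transition state of the substituted carbon at oxygen path. For the pairing of C9 with C1, the optimised structure shows lengths of 2.21 Å for C9-C1 and 2.02 Å for O8-C5 at the transition state of the substituted carbon at carbon path. Both saddle points hold the reacting atoms in a ring of five atoms, and both are s-trans, the carbonyl group on C9 having its oxygen on the side of its bond to C9 away from the double bond C9-N2.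

The barriers come next. For all the energies here, unless the sentence names something else, read every energy as electronic energy at ωB97M-V/def2-TZVP on geometries from B3LYP-D3(BJ)/def2-SVP in the gas phase and every barrier as measured from the separated molecules. In the calculation, the barrier in electronic energy above the separated molecules at ωB97M-V/def2-TZVP//B3LYP-D3(BJ)/def2-SVP in the gas phase on the substituted carbon at oxygen path, 9.1 kcal/mol, and that on the substituted carbon at carbon path, 9.1 kcal/mol, are about the same. Stated as a gap, the barrier in electronic energy above the separated molecules at ωB97M-V/def2-TZVP//B3LYP-D3(BJ)/def2-SVP in the gas phase of the substituted carbon at carbon path and that of the substituted carbon at oxygen path lie 0.0 kcal/mol apart, which counts as about the same. On the fork itself, the substituted carbon at oxygen path and the substituted carbon at carbon path lie too close to name a winner.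

What, then, of the progress of the bonds at the two saddle points? As the convention for this question, bond orders are Wiberg bond orders in the IAO basis, at B3LYP-D3(BJ)/def2-SVP. Set side by side, the two paths are about the same in the mean share of their change in bond order that the two forming bonds have made and the synchronicity, all at the transition state. Taking the two new bonds of one path against each other, O8-C5 and C9-C1 are about equally far along at the transition state of the substituted carbon at carbon path. As for the position on the reaction path, the transition state is early in both paths.

The two products remain to be compared, and the reaction energy in electronic energy between the separate, relaxed molecules of the two sides at ωB97M-V/def2-TZVP//B3LYP-D3(BJ)/def2-SVP in the gas phase on the substituted carbon at oxygen path, -53.3 kcal/mol, and that on the substituted carbon at carbon path, -52.9 kcal/mol, are about the same. A second pair of barriers stands beside the first: the barrier in electronic energy above the separated molecules at B3LYP-D3(BJ)/def2-SVP in the gas phase on the substituted carbon at oxygen path, 5.7 kcal/mol, and that on the substituted carbon at carbon path, 5.1 kcal/mol, are about the same.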